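As drawn, the reactant `O=[C:5]1[CH:7]=[CH:1][NH:3]1` is a ring of four atoms: the carbonyl carbon C5, the two ring carbons C7 and C1 that share a double bond, and the nitrogen N3, which carries one hydrogen. C5 bears the exocyclic oxygen and is bonded to both N3 and C7, and C1 is bonded to both C7 and N3. The product `[H]/[N:3]=[CH:1]/[CH:7]=[C:5]=O` is an open chain of the same atoms, with the oxygen still on C5 and the hydrogen still on N3.

Setting the two drawings side by side gives the changes. The amide bond N3-C5 breaks, and this is the only bond of the step that is lost. C5-C7 rises to a double bond, so that C5 now holds two cumulated double bonds. C1-C7 drops to a single bond. N3-C1 rises to a double bond, which leaves an imine end on the chain. At the saddle point the reacting atoms form a ring of four atoms.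

The saddle point and the minima on both sides of it were optimised at B3LYP-D3(BJ)/def2-SVP, and the remaining levels enter as single points on those structures. Two questions are open for this case. By how much does the barrier differ when the energy is taken at another level? And what does the dispersion term contribute at the geometry's own level?

A convention for the energies is needed here: unless something else is named, an energy here is an electronic energy at B3LYP-D3(BJ)/def2-SVP in the gas phase, and a barrier is counted from the minimum at the reactant end of the path.

The dispersion term comes up at once, with the level that lacks it: at B3LYP-D3(BJ)/def2-SVP, in electronic energy, the D3(BJ) dispersion term moves the barrier, counted from the minimum at the reactant end of the path, by 0.2 kcal/mol, which counts as about the same. For the single points with another functional and basis set, the calculation finds that going from B3LYP-D3(BJ)/def2-SVP to M06-2X/def2-TZVP//B3LYP-D3(BJ)/def2-SVP, in electronic energy in the gas phase, raises the barrier, counted from the minimum at the reactant end of the path, by 3.5 kcal/mol. For the remaining level, going from B3LYP-D3(BJ)/def2-SVP to ωB97M-V/def2-TZVP//B3LYP-D3(BJ)/def2-SVP, in electronic energy in the gas phase, raises the barrier, counted from the minimum at the reactant end of the path, by 2.7 kcal/mol.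

What has been shown so far is a set of differences for one ring opening, and nothing beyond this saddle point is claimed. How high is the barrier itself at each level? In the same order of levels, with the saddle point and the minima on both sides kept as optimised at B3LYP-D3(BJ)/def2-SVP, the barrier in electronic energy above the minimum at the reactant end of the path in the gas phase comes to 7.2 kcal/mol at B3LYP-D3(BJ)/def2-SVP, 7.4 kcal/mol at B3LYP/def2-SVP, 10.6 kcal/mol at M06-2X/def2-TZVP and 9.9 kcal/mol at ωB97M-V/def2-TZVP.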